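Let me start with the drawing. One partner is `Fc1ccc([C:4]#[N+:3][O-:2])cc1`. A fluorophenyl ring sits on C4, and C4 is tied to N3, which carries O2. The other partner is `c1csc([C:7]#[CH:5])c1`. A thienyl ring sits on C7, and C5 beside it is the bare end, with one hydrogen.

Each molecule offers two ends. That gives me two pairings. The substituted carbon at oxygen path forms C4-C5 and O2-C7: `Fc1ccc([C:4]#[N+:3][O-:2])cc1.c1csc([C:7]#[CH:5])c1>>Fc1ccc(-[c:4]2[n:3][o:2][c:7](-c3cccs3)[cH:5]2)cc1`. The substituted carbon at carbon path forms C4-C7 and O2-C5: `Fc1ccc([C:4]#[N+:3][O-:2])cc1.c1csc([C:7]#[CH:5])c1>>Fc1ccc(-[c:4]2[n:3][o:2][cH:5][c:7]2-c2cccs2)cc1`. Both pairings close a ring of five atoms: C4, N3, O2, C5 and C7. In both, the triple bonds C4-N3 and C5-C7 of the drawing end up as ring bonds. The two products differ only in where the thienyl ring sits: on the ring carbon bonded to oxygen in one, on the ring carbon bonded to C4 in the other.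

What would one expect from these structures? The forecaster reasoned that the thienyl group would put the larger frontier-orbital coefficient on C5. It reasoned that the empty frontier orbital of the other partner would be largest on C4. The forecaster argued that C7 beside C4 would bring the two aryl rings into the same region of space, and that the slender oxygen end would take C7 easily. The forecaster expected that the substituted carbon at oxygen path would have the lower barrier.

The setting, unless another is named: electronic energy, ωB97M-V/def2-TZVP//B3LYP-D3(BJ)/def2-SVP, the gas phase, with a barrier measured from the separated molecules. The blind forecast that the substituted carbon at oxygen path would have the lower barrier does not hold: the barrier in electronic energy above the separated molecules at ωB97M-V/def2-TZVP//B3LYP-D3(BJ)/def2-SVP in the gas phase on the substituted carbon at oxygen path, 14.9 kcal/mol, and that on the substituted carbon at carbon path, 14.1 kcal/mol, are about the same.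

I turn to the saddle points. The bond orders are of Wiberg's kind, in the IAO basis and the charges are IAO charges, at B3LYP-D3(BJ)/def2-SVP. The calculation finds C4-C5 at 2.19 Å and O2-C7 at 2.45 Å at the transition state of the substituted carbon at oxygen path. The rival saddle point has C4-C7 at 2.28 Å and O2-C5 at 2.16 Å at the transition state of the substituted carbon at carbon path. I hold these four distances in mind and go back to the energies.

The barrier in electronic energy above the separated molecules at ωB97M-V/def2-TZVP//B3LYP-D3(BJ)/def2-SVP in the gas phase of the substituted carbon at carbon path and that of the substituted carbon at oxygen path lie 0.8 kcal/mol apart, which counts as about the same. The substituted carbon at carbon path and the substituted carbon at oxygen path lie too close to name a winner.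

What can I compare at the saddle points? I begin with the atoms of the fluorophenyl partner. The two paths are about the same in the charge on C4 and the charge on O2, all at the transition state. I turn to the two alkyne carbons. The calculation places -0.24 e on C5 at the transition state of the substituted carbon at oxygen path and 0.00 e on C7. The same two atoms on the rival path show -0.14 e on C5 at the transition state of the substituted carbon at carbon path and -0.08 e on C7.

How far along are the new bonds? At the transition state of the substituted carbon at carbon path, O2-C5 and C4-C7 are about equally far along. And the position on the whole path? The transition state is early in both paths.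

Now I look past the saddle points to the products. The two products are isomers. The reaction energy in electronic energy between the separate, relaxed molecules of the two sides at ωB97M-V/def2-TZVP//B3LYP-D3(BJ)/def2-SVP in the gas phase on the substituted carbon at carbon path, -82.7 kcal/mol, is higher than that on the substituted carbon at oxygen path, -85.5 kcal/mol. One more pair of barriers remains. The barrier in electronic energy above the separated molecules at B3LYP-D3(BJ)/def2-SVP in the gas phase on the substituted carbon at oxygen path, 10.4 kcal/mol, and that on the substituted carbon at carbon path, 10.3 kcal/mol, are about the same.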